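`C[Si](C)(C)[C@H:6]1C[CH:5]=[CH:4][CH:1]=[CH:9]1`

H6-C5 has to be made and H6-C6 has to be broken in `C[Si](C)(C)[C@H:6]1C[CH:5]=[CH:4][CH:1]=[CH:9]1>>C[Si](C)(C)[C:6]1=[CH:9][CH:1]=[CH:4][CH2:5]C1`. As drawn, from left to right, this step is a [1,5]-sigmatropic hydrogen shift. The reactant is a cyclohexadiene: a six-membered carbon ring with two conjugated double bonds and one trimethylsilyl group as its single substituent. C6 is the saturated ring carbon that bears this group, and it is a stereocentre as drawn. Its other three bonds go to H6, to C9 and to an unlabelled ring methylene group. That methylene group is also bonded to C5, and none of its bonds is among those that change. The carbon-silicon bond likewise stays as it is. From C6 the labelled carbons form a chain that runs through C9, C1 and C4 to C5. In the reactant, C9-C1 and C4-C5 are the double bonds, and C1-C4 is the single bond between them. H6 starts on C6, at one end of this chain, and ends on C5, at the other end. Along the chain, C6-C9 rises to a double bond and C1-C4 rises to a double bond. C9-C1 drops to a single bond and C4-C5 drops to a single bond. The product has a new conjugated diene, running from C6 to C4. C6 now bears the trimethylsilyl group, the ring methylene group and a double bond to C9, with no hydrogen and no stereocentre left. C5 is a new methylene group, holding the former H6 and its original hydrogen. Electronic energies in the gas phase, barriers from the reactant at its lowest located minimum; both levels on geometries from B3LYP-D3(BJ)/def2-SVP. +0.1 kcal/mol: by so much this step's barrier moves from B3LYP-D3(BJ)/def2-SVP, 41.3 kcal/mol, to B3LYP-D3(BJ)/def2-TZVP, 41.4 kcal/mol. In its class, 502 steps computed alike, the same change comes to +1.4 kcal/mol in the median and to between +0.7 kcal/mol and +1.9 kcal/mol in eight of ten: this step lies under the lower end of that span. What to allow for on a next step of this class computed alike: 0.7 kcal/mol around the barrier at B3LYP-D3(BJ)/def2-SVP with the class's median added, as in eight of ten or more of these steps. On this step itself 41.3 kcal/mol with the median added gives 42.7 kcal/mol, 1.3 kcal/mol from the 41.4 kcal/mol at B3LYP-D3(BJ)/def2-TZVP: outside that allowance.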